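Two molecules stand at the start, `[CH:9]#[N+:2][S-:8]` and `CO/[CH:6]=[CH:1]/C=O`. In the sulfur-bearing molecule, C9 carries one hydrogen and a triple bond to N2. N2 has the formal plus charge, and S8 at the other end of the chain has the formal minus charge. In the other molecule, a double bond joins C6 and C1. C6 carries the methoxy group, C1 carries the formyl group, and each of these two carbons keeps one hydrogen. The two groups stand trans across the double bond as drawn.

Which atoms can join? C9 and S8, the two ends of the chain, must each find one carbon of the double bond, and a ring closes through C9, N2, S8 and both alkene carbons. Two pairings are open. On the formyl-bearing carbon at sulfur path, C9-C6 forms and S8-C1 forms, giving `CO[C@H:6]1[CH:9]=[N:2][S:8][C@@H:1]1C=O`. On the formyl-bearing carbon at carbon path, C9-C1 forms and S8-C6 forms, giving `CO[C@H:6]1[S:8][N:2]=[CH:9][C@@H:1]1C=O`. Both products as drawn have a double bond between C9 and N2, a single bond between C6 and C1, and a single bond between N2 and S8.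

What might the structures alone say about these two pairings? The forecaster reasoned that S8 would be the nucleophilic end of the dipole and C9 its electrophilic end. It reasoned that the methoxy and formyl groups would polarize the double bond, with C1 the electron-rich terminus and C6 the electron-poor one. The forecaster expected that sulfur would bond to C6 and the dipole carbon to C1. It argued that a ring carbon holding both methoxy and sulfur would stabilize the bond forming there. It argued that the reverse pairing would be a mismatch for both frontier interactions. The forecaster expected that the formyl-bearing carbon at carbon path would have the lower barrier, and it guessed a definite size for the gap between the two.

Unless something else is named, an energy here is an electronic energy at ωB97M-V/def2-TZVP on geometries from B3LYP-D3(BJ)/def2-SVP in the gas phase, and a barrier is counted from the separated molecules. The blind forecast that the formyl-bearing carbon at carbon path would have the lower barrier holds: the barrier in electronic energy above the separated molecules at ωB97M-V/def2-TZVP//B3LYP-D3(BJ)/def2-SVP in the gas phase on the formyl-bearing carbon at sulfur path, 11.7 kcal/mol, is higher than that on the formyl-bearing carbon at carbon path, 9.9 kcal/mol. As for the size of the gap, the blind forecast of 3.0 kcal/mol for the gap by which the formyl-bearing carbon at carbon path would lie below the other, both barriers taken in electronic energy above the separated molecules at ωB97M-V/def2-TZVP//B3LYP-D3(BJ)/def2-SVP in the gas phase, came out 1.2 kcal/mol too large, which counts as a hit.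

The two paths now stand side by side. The formyl-bearing carbon at carbon path is favoured over the formyl-bearing carbon at sulfur path, of the paths computed, and the barrier in electronic energy above the separated molecules at ωB97M-V/def2-TZVP//B3LYP-D3(BJ)/def2-SVP in the gas phase of the formyl-bearing carbon at sulfur path lies 1.8 kcal/mol above that of the formyl-bearing carbon at carbon path. And at the level used for the geometries? The barrier in electronic energy above the separated molecules at B3LYP-D3(BJ)/def2-SVP in the gas phase on the formyl-bearing carbon at carbon path, 4.4 kcal/mol, is lower than that on the formyl-bearing carbon at sulfur path, 6.2 kcal/mol.

What do the two saddle points have in common? Bond orders are Wiberg bond orders in the IAO basis and charges are IAO charges, at B3LYP-D3(BJ)/def2-SVP. In both transition states, the formyl group's C=O is s-cis to the reacting double bond between C6 and C1. The two paths are about the same in the mean share of their change in bond order that the two forming bonds have made and the charge on C9, all at the transition state, and the transition state is early in both paths.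

Where, then, do they part? One place to look is how evenly the two new bonds are made on each path. The synchronicity at the transition state of the formyl-bearing carbon at carbon path, 0.91, is larger than that at the transition state of the formyl-bearing carbon at sulfur path, 0.75. On the formyl-bearing carbon at sulfur path the two new bonds are C9-C6 and S8-C1. At the transition state of the formyl-bearing carbon at sulfur path, S8-C1 is less advanced than C9-C6.

What do the two products come to? The reaction energy in electronic energy between the separate, relaxed molecules of the two sides at ωB97M-V/def2-TZVP//B3LYP-D3(BJ)/def2-SVP in the gas phase on the formyl-bearing carbon at sulfur path, -41.7 kcal/mol, is higher than that on the formyl-bearing carbon at carbon path, -43.6 kcal/mol.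

Sulfur remains to be asked about. S8 bonds to C1 on one path and to C6 on the other, and at each saddle point it carries a charge. The charge on S8 at the transition state of the formyl-bearing carbon at sulfur path, 0.07 e, is more positive than that at the transition state of the formyl-bearing carbon at carbon path, -0.03 e. Does the charge on S8 at the transition state go along with the barrier? In this pair the lower barrier in electronic energy above the separated molecules at ωB97M-V/def2-TZVP//B3LYP-D3(BJ)/def2-SVP in the gas phase goes with the more negative charge on S8 at the transition state.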